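In `CC[C@@:7]1(c2cccc(C#N)c2)[CH2:4][C:3](=O)[O:2]1>>CC[C:7](c1cccc(C#N)c1)=[CH2:4].O=[C:3]=[O:2]`, C4-C3 and C7-O2 are the two bonds that break. C4-C7 and O2-C3 each rise to a double bond. No bond forms between atoms that start out unbonded. As drawn, from left to right, this step is a loss of carbon dioxide from a beta-lactone ([2+2] cycloreversion to an alkene).

Note to self on the reactant: it has one four-membered ring, made of three carbons and one oxygen. Going round it, O2 is bonded to C3, C3 to C4, C4 to C7, and C7 back to O2. C3 is the carbonyl carbon: besides its two ring bonds it has a double bond to an oxygen that carries no label. That double bond stays as drawn. C4 is a plain methylene with two hydrogens. C7 has no hydrogen: besides O2 and C4 it bears an ethyl group and a phenyl ring, and it is a stereocentre as drawn. The phenyl ring has a cyano group meta to the ring carbon attached to C7. The ethyl group, the phenyl ring and the cyano group keep all their bonds, and both stay attached to C7 in the case of the first two.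

Two molecules come out, `[CH2:4]=[C:7](CC)c1cccc(C#N)c1` and `O=[C:3]=[O:2]`. New in the alkene is the C4-C7 double bond: C4 is now a terminal methylene, and C7 bears the ethyl group and the cyanophenyl ring, with its stereocentre gone. New in the carbon dioxide is the O2-C3 double bond: C3 bears two oxygens and nothing else.

On geometries from B3LYP-D3(BJ)/def2-SVP throughout: electronic energies in the gas phase, with barriers from the reactant at its lowest located minimum.

-3.8 kcal/mol: by so much this step's barrier moves from B3LYP-D3(BJ)/def2-SVP, 33.9 kcal/mol, to B3LYP-D3(BJ)/def2-TZVP, 30.1 kcal/mol. Eight of ten of the 166 steps of its class computed alike show a move between -3.9 kcal/mol and -2.3 kcal/mol, with a median of -3.1 kcal/mol: this step lies inside that span. What to allow for on a next step of this class computed alike: 0.8 kcal/mol around the barrier at B3LYP-D3(BJ)/def2-SVP with the class's median added, as in eight of ten or more of these steps. On this step itself 33.9 kcal/mol with the median added gives 30.8 kcal/mol, 0.7 kcal/mol from the 30.1 kcal/mol at B3LYP-D3(BJ)/def2-TZVP: within that allowance. On the same geometries the more reliable ωB97M-V/def2-TZVP gives this step a barrier of 39.4 kcal/mol.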